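On seeing the two structures, the forecaster thought of a single water molecule adding across the nitrogen-oxygen double bond. What is there to work with? Partner A is `CC(C)(C)C(=O)[N:2]=[O:9]`, which bears N2 and O9, and partner B is `[OH2:1]`, which bears O1 and H1. The drawn structures fix the bookkeeping. N2-O1 forms, O9-H1 forms, and O1-H1 breaks. The four reacting atoms N2, O9, H1 and O1 close a ring of four atoms at the transition state.

What would such a ring cost? The forecaster reasoned that a proton handed between two oxygens so near each other could not travel on a straight line from giver to taker. It expected this awkward geometry to keep the barrier up. Against that, the forecaster argued that the neighbouring carbonyl group would pull electron density from the nitrogen, so that the attack of the water oxygen should be eased. The forecaster judged the tert-butyl group to be remote, and it expected only a slight increase of the barrier from it. Weighing these, the forecaster guessed a barrier counted from the complex of the two partners. For the geometry, the forecaster pictured the proton roughly midway between its two oxygens, and it expected the proton to sit slightly closer to the oxygen that gives it up. The forecaster concluded that the transition state would be central.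

What has to be known to test this? To begin with, where the atoms stand at the saddle point. The calculation gives lengths of 1.60 Å for N2-O1 and 1.38 Å for O9-H1 and 1.15 Å for O1-H1 at the transition state. Where does the proton sit between its two oxygens? By the calculation, O9-H1 at the transition state, 1.38 Å, is longer than O1-H1, 1.15 Å. What moves in the mode that crosses the saddle? The calculation finds a single imaginary frequency of 1646i cm-1, and of the stretching of the three forming and breaking bonds in the imaginary mode, O9-H1 makes up 58%. For the heavy atoms, of the stretching of the three forming and breaking bonds in the imaginary mode, N2-O1 makes up 1%.

Distances alone do not tell how far each bond has changed, so a measure is needed: the charges are IAO charges and the bond orders are of Wiberg's kind, in the IAO basis, at B3LYP-D3(BJ)/def2-SVP. By that measure, N2-O1 has made 78% of its change in bond order at the transition state. For the proton's new bond, O9-H1 has made 39% of its change in bond order, and for its old one, O1-H1 has made 41% of its change in bond order. Across all of them, the three forming and breaking bonds have made 53% of their change in bond order on average. As for the course of the whole event, the path runs in one stage.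

How high is the saddle? A convention must be set down beforehand: what follows is electronic energy at ωB97M-V/def2-TZVP on geometries from B3LYP-D3(BJ)/def2-SVP in the gas phase wherever nothing else is named, with each barrier counted from the complex of the two partners. The calculation then gives a barrier of 43.6 kcal/mol in electronic energy above the complex of the two partners at ωB97M-V/def2-TZVP//B3LYP-D3(BJ)/def2-SVP in the gas phase. Where does the cost arise? A split of the energy into parts is available from the separated molecules: the 16.0 kcal/mol of electronic energy to distort partner A, the 16.4 kcal/mol of electronic energy to distort partner B and the electronic interaction energy of 1.5 kcal/mol between them add up to the barrier of 33.9 kcal/mol in electronic energy above the separated molecules at B3LYP-D3(BJ)/def2-SVP in the gas phase. And what lies at the other end of the path? The calculation gives a reaction energy of 2.0 kcal/mol in electronic energy between the minima at the two ends of the path at ωB97M-V/def2-TZVP//B3LYP-D3(BJ)/def2-SVP in the gas phase.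

Now the items one at a time. On the height of the saddle: the blind forecast of 32.0 kcal/mol for the barrier in electronic energy above the complex of the two partners at ωB97M-V/def2-TZVP//B3LYP-D3(BJ)/def2-SVP in the gas phase came out 11.6 kcal/mol too low. On the proton's new bond: the blind forecast of 1.26 Å for O9-H1 at the transition state came out 0.12 Å too short, which counts as a hit. On the proton's old bond: the forecast of 1.20 Å for O1-H1 came out 0.05 Å too long, which counts as a hit. On the character of the saddle point: the blind forecast that the transition state would be central holds: this is a central transition state.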